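The oxazol-2-yl member: `c1coc(-c2cc[c:3]([N:7]=[N+:2]=[N-:4])[n:5]c2)n1>>c1coc(-c2cc[c:3]3[n:7][n:2][n:4][n:5]3c2)n1`. The methoxymethyl member: `COCc1cc[c:3]([N:7]=[N+:2]=[N-:4])[n:5]c1>>COCc1cc[c:3]2[n:7][n:2][n:4][n:5]2c1`.

The two reactions shown share their class: either one, taken from left to right as drawn, is an azide-tetrazole ring closure.

Same core on both left-hand sides: a six-membered pyridine ring in which the ring nitrogen N5 is bonded to C3, and C3 carries the azide chain N7, N2, N4. The chain is drawn with N7 on C3, a formal plus charge on N2 and a formal minus charge on the terminal N4. The right-hand side of each member is a neutral two-ring system: the three chain nitrogens are ring atoms of a five-membered tetrazole ring, C3, N7, N2, N4, N5, fused to the pyridine ring along C3-N5. The new bond in both members is N5-N4, between the terminal chain nitrogen and the ring nitrogen; as drawn, no bond breaks. The one group that is changed is an oxazol-2-yl ring in the oxazol-2-yl member and a methoxymethyl group in the methoxymethyl member. On each side it stands on the pyridine carbon para to C3. That carbon is neither a labelled atom nor next to one: one unlabelled ring carbon separates it from N5, and two separate it from C3.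

Neither the kind of energy nor the medium changes: each number is an electronic reaction energy in the gas phase; both reaction energies are defined alike: the difference between the reactant and the product, each at its lowest located minimum, with the left-hand side subtracted; reaction energies are ranked with their signs, the more negative being the lower, and not ranked at 1.0 kcal/mol or less apart; structures are not part of the comparison: reactants and products are those optimised at B3LYP-D3(BJ)/def2-SVP for both levels.

The reaction energies at B3LYP-D3(BJ)/def2-SVP are 2.1 kcal/mol (the oxazol-2-yl member) and 1.0 kcal/mol (the methoxymethyl member): a difference of 1.1 kcal/mol, and the methoxymethyl member lies lower.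

For the reaction energy at B3LYP-D3(BJ)/def2-TZVP the calculation returns 2.2 kcal/mol for the oxazol-2-yl member and 0.9 kcal/mol for the methoxymethyl member; the methoxymethyl member's reaction energy is the lower of the two, by 1.3 kcal/mol.

Run the methoxymethyl member's reaction forwards and the oxazol-2-yl member's backwards, on paper: the energy of that exchange is the methoxymethyl member's reaction energy less the oxazol-2-yl member's.

The oxazol-2-yl member's reaction energy shifts by +0.1 kcal/mol between B3LYP-D3(BJ)/def2-SVP and B3LYP-D3(BJ)/def2-TZVP; the methoxymethyl member's shifts by -0.1 kcal/mol; the difference reads -1.1 kcal/mol at B3LYP-D3(BJ)/def2-SVP and -1.3 kcal/mol at B3LYP-D3(BJ)/def2-TZVP and so changes by 0.2 kcal/mol.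

For this class the count runs over 447 pairs, which draw on 391 reactions: signs aside, the median is 0.1 kcal/mol for a reaction energy's shift and 0.1 kcal/mol for a difference's change, and 0.3 kcal/mol bounds the change in eight pairs out of ten; 162 pairs can be ranked at B3LYP-D3(BJ)/def2-SVP, and at B3LYP-D3(BJ)/def2-TZVP the ranking is unchanged in 153, reversed in none and lost, as too close, in 9; this pair is one of the pairs counted for the class.

Looking ahead to the next pair of this class, carry the difference at B3LYP-D3(BJ)/def2-SVP over unchanged; eight times out of ten the difference at B3LYP-D3(BJ)/def2-TZVP lies within 0.3 kcal/mol of that; the lower member stays the lower in 153 of 162 pairs that can be ranked; for a single reaction energy the median shift, 0.1 kcal/mol, is not above the 0.1 kcal/mol by which a difference changes; the 0.3 kcal/mol reflects how the differences scatter, not how accurate either level is.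

Carried over unchanged, this pair's difference would be off by 0.2 kcal/mol, within the 0.3 kcal/mol allowed; and the methoxymethyl member keeps the lower reaction energy from B3LYP-D3(BJ)/def2-SVP to B3LYP-D3(BJ)/def2-TZVP.

How often such an estimate holds was counted on some computed cases of the class; for further cases it may hold less often.

For steps of this kind the more reliable ωB97M-V/def2-TZVP puts the reaction energy about 6 kcal/mol lower than B3LYP-D3(BJ)/def2-TZVP does, which would make it about -4 kcal/mol for the oxazol-2-yl member and about -5 kcal/mol for the methoxymethyl member. In electronic energy each step is therefore downhill, not uphill.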